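`COC(OC)/[N:5]=[CH:8]/[CH:3]=[N+:9]=[N-:7]`

The dimethoxymethyl group on N5 and the diazo group on C3 are the features to read first in `COC(OC)/[N:5]=[CH:8]/[CH:3]=[N+:9]=[N-:7]>>COC(OC)[n:5]1[cH:8][cH:3][n:9][n:7]1`. As drawn, from left to right, this step is a ring closure of an alpha-diazoimine to a 1,2,3-triazole.

On the left, `COC(/[N:5]=[CH:8]/[CH:3]=[N+:9]=[N-:7])OC` is an open chain. N5 is the imine nitrogen, N5-C8 is drawn as a double bond, and C8-C3 is drawn as a single bond. C3 is the diazo carbon, and the diazo group runs on through N9 to N7, with a formal positive charge on N9 and a formal negative charge on N7. C8 and C3 each carry one hydrogen. Both methoxy groups sit on the carbon attached to N5, one atom away from the nitrogen that takes part in the new bond.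

On the right, `COC(OC)[n:5]1[cH:8][cH:3][n:9][n:7]1` is a neutral molecule with one five-membered ring, made of three nitrogens and two carbons, and the dimethoxymethyl group lies outside that ring. The new bond is N5-N7, which joins the imine nitrogen to the end atom of the diazo group and closes the ring. No bond breaks outright. In the product drawn with localised bonds, N5-C8 and C3-N9 each drop to a single bond and C8-C3 rises to a double bond. N7, the end of the chain on the left, has N9 as its one neighbour there and picks up N5 on the right. The formal charges on N9 and N7 are gone on the right.

A single level serves throughout, B3LYP-D3(BJ)/def2-SVP in the gas phase, for geometries and harmonic frequencies too; the class is one in which one molecule becomes another; both reaction energies are taken between the reactant and the product, each at its lowest located minimum, the reactant side's energy being taken off the product side's. This step's reaction energy: -19.1 kcal/mol in electronic energy, -17.0 kcal/mol with zero-point energy; the correction is +2.1 kcal/mol. Every vibration keeps some energy even at absolute zero, its zero-point energy; as many molecules leave as entered, and what changes is how stiff the vibrations are. For the 14,077 computed steps of whatever class in which one molecule becomes another, the largest with 26 non-hydrogen atoms, the median of the corrections is 0.0 kcal/mol and four in five fall between -0.9 kcal/mol and +1.8 kcal/mol; without a class to go by, the estimate is the electronic reaction energy itself, give or take 1.8 kcal/mol. +2.1 kcal/mol is the median correction of 92 counted steps of this one class; four in five of them lie from +1.8 kcal/mol to +2.5 kcal/mol; this step lies inside that range. The finer rule puts the reaction energy with zero-point energy of a further step of the class at its electronic reaction energy plus 2.1 kcal/mol, margin 0.4 kcal/mol, as far as that range reaches from the median; what the margin covers is the correction's spread, not the error of a reaction energy. On this step the coarser rule adds nothing: -19.1 kcal/mol against -17.0 kcal/mol computed, 2.1 kcal/mol apart, outside the coarser rule's margin of 1.8 kcal/mol. With the class's median, -19.1 kcal/mol plus 2.1 kcal/mol, the estimate for this step, -17.0 kcal/mol, meets the computed value to the tenth; the nearer estimate is the class's.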